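Good morning, everyone; here is today's step, with labels on the reacting atoms: `CC(=O)[N-:9][N+:6](C)=[CH2:7].CC[C:1]#[CH:2]>>CC[C:1]1=[CH:2][N:9](C(C)=O)[N:6](C)[CH2:7]1`. Which bonds have to be made? There are two new ones: C7-C1 forms and N9-C2 forms. And which bonds have to give way? Read the drawing from left to right. C7-N6, a double bond on the left, drops to a single bond. C1-C2, a triple bond on the left, stands as a double bond on the right. So a chain of three atoms, C7, N6 and N9, takes up the two atoms C1 and C2, and a ring closes.

What are the molecules themselves? On one side you have `C=[N+](C)[N-]C(C)=O`, on the other `C#CCC`, and together they give `CCC1=CN(C(C)=O)N(C)C1`. The step drawn here, read from left to right, is a 1,3-dipolar cycloaddition of an azomethine imine to an alkyne.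

Now go atom by atom, and keep your eye on what each reacting atom carries. Start with C7. What is on it? Two hydrogens, so C7 is a methylene end, and N6 is its one heavy neighbour on the left. N6 carries the formal positive charge and, besides C7 and N9, bears a methyl group. N9 carries the formal negative charge and bears an acetyl group, attached through the carbonyl carbon. So the acetyl group stands directly on one end of the three-atom chain, and the other end carries hydrogens alone.

And the alkyne? C1 bears an ethyl group, and C2 bears a single hydrogen, so this is a terminal alkyne with one substituted end.

Which end goes where? C7, the methylene end, joins C1, the carbon with the ethyl group. N9, the nitrogen with the acetyl group, joins C2, the carbon with the hydrogen.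

What do you see on the right, then? You see a five-membered ring of three carbons and two nitrogens: go round from C1 to C2, N9, N6 and C7, then back to C1. The acetyl group stays on N9, the methyl group on N6, the ethyl group on C1 and the hydrogen on C2. C7 keeps its two hydrogens, and the formal charges are gone.

A bond's progress is the share made of its change in Wiberg bond order from end to end of the path; the energies, electronic, in the gas phase, at B3LYP-D3(BJ)/def2-SVP, count from the complex of the two partners. This step's barrier is 11.5 kcal/mol and its reaction energy -59.4 kcal/mol. The saddle point has C7-C1 at 2.27 Å (bond order 0.29) and N9-C2 at 2.29 Å (bond order 0.25). At the saddle point the two forming bonds have come 25% of their way on the mean; its class, 57 steps computed alike, has a median of 24%, with eight of ten from 23% to 26%: this step lies at the upper edge of that span, within a point of its end. Cut in two at their median reaction energy, -58.7 kcal/mol, these steps stand so: the more downhill half has its saddle points at a median of 24%, the other half at 25%: within a point of each other: in this class the two halves do not part; this step is of the more downhill half. Over 87 classes computed alike the classes' saddle points lie at a median of 27% in the most downhill third of the classes, by their median reaction energies (-107.9 kcal/mol to -31.5 kcal/mol), of 39% in the middle third and of 51% in the third at the uphill end (-9.5 kcal/mol to +39.7 kcal/mol); this step's class, at -58.7 kcal/mol, stands in the first third; for related steps textbooks know this direction, the more downhill the earlier the saddle point, as the Hammond postulate. Within 2 points of the median of this step's class: there lie eight of ten or more of its steps, and so much a next step of the class has to allow for.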